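The forecaster's first thought on seeing this drawing was that its substituents should help the step along: `Fc1ccc([NH2+:8][BH3-:9])cc1.C[C:4](C(F)(F)F)=[O:6]>>Fc1ccc([NH:8][BH2:9])cc1.C[C@@H:4](C(F)(F)F)[OH:6]`. As drawn, from left to right, this step is a transfer of two hydrogens from an amine borane to a carbonyl group. Partner A is `[BH3-:9][NH2+:8]c1ccc(F)cc1`, which bears H9, H8, N8 and B9, and partner B is `C[C:4](=[O:6])C(F)(F)F`, which bears C4 and O6.

Read the drawing with me before we go on. In partner A, N8 carries H8 and is joined to B9, which carries H9, and N8 also bears a benzene ring with a fluorine opposite the nitrogen. In partner B, C4 is double-bonded to O6 and carries a methyl group and a trifluoromethyl group. Now compare the two sides, and you can name the changes yourself. H8-N8 and B9-H9 break, H8-O6 and H9-C4 form, and C4-O6 drops to a single bond.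

What did the forecaster make of all this? It reasoned that the trifluoromethyl group would make C4 very electrophilic, so the attack of H9 on C4 should start the process. It also reasoned that the same group would make O6 a poor base, so H8 should trail behind H9. H8 was expected to stay essentially bonded to N8, only slightly stretched, with a long contact to O6 still forming. The forecaster argued that a strongly activated electrophile and a clearly exergonic step should bring the transition state early. The forecaster reasoned from the same two points to a figure for the barrier above the complex of the partners.

So let us open the calculation, and take the geometry to begin with. Look at H8 on nitrogen, where the path opens with an H8-N8 distance of 1.03 Å at the reactant end of the path. The optimised saddle point has an H8-N8 distance of 1.10 Å at the transition state, and the forecast of 1.10 Å for H8-N8 was exactly right, which counts as a hit. On the oxygen side you find an H8-O6 distance of 1.46 Å, and the forecast of 1.55 Å for H8-O6 was 0.09 Å too long, which counts as a hit. That contact ends as an H8-O6 distance of 0.97 Å at the product end of the path.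

Now trace H9 from boron to carbon. Boron holds it at the outset with a B9-H9 distance of 1.22 Å at the reactant end of the path, and the saddle point has a B9-H9 distance of 1.35 Å at the transition state. On the carbon side you see an H9-C4 distance of 1.43 Å, on the way to an H9-C4 distance of 1.11 Å at the product end of the path.

Is this structure a saddle point at all? Yes: it has a single imaginary frequency of 509i cm-1. And what moves in that mode? Of the stretching of the four forming and breaking bonds in the imaginary mode, H9-C4 makes up 57%. Now look at the proton's old bond: of the stretching of the four forming and breaking bonds in the imaginary mode, H8-N8 makes up 6%.

How far have the bonds come? For that question you need a convention: charges are IAO charges and bond orders are Wiberg bond orders in the IAO basis, at B3LYP-D3(BJ)/def2-SVP. Compare the two bonds on their way out: the bond order of H8-N8 at the transition state, 0.66, is larger than that of B9-H9, 0.55. Then the two on their way in: the bond order of H8-O6 at the transition state, 0.22, is smaller than that of H9-C4, 0.37. For H8, H8-N8 has made 22% of its change in bond order at the transition state, and H8-O6 has made 23% of its change in bond order. For H9, B9-H9 has made 44% of its change in bond order, and H9-C4 has made 41% of its change in bond order. Across all four, on average the four forming and breaking bonds stand at 33% of their change in bond order, and the structure has a synchronicity of 0.80 at the transition state. The blind forecast that the transition state would be early holds: the saddle point is early. Between the heavy atoms, the transition state has a C4-O6 bond order of 1.42 at the transition state and a B9-N8 bond order of 0.86.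

Where does the charge go? Partner A has given up 0.28 e of charge at the transition state, and partner B has taken up 0.28 e of charge at the transition state. On oxygen the path runs from a charge of -0.38 e on O6 at the reactant end of the path to a charge of -0.53 e on O6 at the transition state. On boron it runs from a charge of -0.35 e on B9 at the reactant end of the path to a charge of -0.17 e on B9 at the transition state. Next, take the frontier orbitals of the two partners. Partner A has the HOMO of partner A at -7.1 eV at B3LYP-D3(BJ)/def2-SVP and the LUMO of partner A at -1.2 eV at B3LYP-D3(BJ)/def2-SVP. Partner B has the HOMO of partner B at -7.9 eV at B3LYP-D3(BJ)/def2-SVP and the LUMO of partner B at -1.7 eV at B3LYP-D3(BJ)/def2-SVP. Set them against each other and you get this: the gap from the HOMO of partner A to the LUMO of partner B at B3LYP-D3(BJ)/def2-SVP, 5.4 eV, is smaller than the gap from the HOMO of partner B to the LUMO of partner A at B3LYP-D3(BJ)/def2-SVP, 6.7 eV.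

That leaves the energies, and here energies are given in free energy (harmonic, 1 M) at ωB97M-V/def2-TZVP//B3LYP-D3(BJ)/def2-SVP in the gas phase, unless something else is named, and a barrier is counted from the complex of the two partners. What does it cost to bend each partner into its transition-state shape? Partner A pays an electronic distortion energy of partner A of 14.9 kcal/mol at B3LYP-D3(BJ)/def2-SVP in the gas phase. Partner B pays an electronic distortion energy of partner B of 13.9 kcal/mol at B3LYP-D3(BJ)/def2-SVP in the gas phase. Against those two costs stands an electronic interaction energy of -36.2 kcal/mol between the two distorted partners at the transition state at B3LYP-D3(BJ)/def2-SVP in the gas phase.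

What about the step as a whole? Here you have a reaction energy in free energy (harmonic, 1 M) between the minima at the two ends of the path at ωB97M-V/def2-TZVP//B3LYP-D3(BJ)/def2-SVP in the gas phase that comes to -24.4 kcal/mol.

And how high is the pass? The calculation arrives at a 10.9 kcal/mol barrier in free energy (harmonic, 1 M) above the complex of the two partners at ωB97M-V/def2-TZVP//B3LYP-D3(BJ)/def2-SVP in the gas phase. The blind forecast of 20.0 kcal/mol for the barrier in free energy (harmonic, 1 M) above the complex of the two partners at ωB97M-V/def2-TZVP//B3LYP-D3(BJ)/def2-SVP in the gas phase was 9.1 kcal/mol too high.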